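The cyclopropyl member: `[CH:8]#[CH:4].C1CC1O[BH:7]OC1CC1>>C1CC1O[B:7](OC1CC1)[CH:8]=[CH2:4]`. The 3-chlorophenyl member: `[CH:8]#[CH:4].Clc1cccc(O[BH:7]Oc2cccc(Cl)c2)c1>>Clc1cccc(O[B:7](Oc2cccc(Cl)c2)[CH:8]=[CH2:4])c1`. Each of the two reactions drawn here, read from left to right, is a hydroboration of an alkyne by a free monomeric borane, boron and hydrogen adding to one side over four centres.

One change separates the two: the group on the borane's oxygens, a cyclopropyl ring in the cyclopropyl member and a 3-chlorophenyl ring in the 3-chlorophenyl member. Both oxygens of a borane carry that group, so each borane has two identical copies of it. The alkyne is acetylene in both: C8 and C4 joined by a triple bond, with one hydrogen on each carbon. Each borane has a three-coordinate boron, B7, bonded to H7 and to the two oxygens. In the cyclopropyl member, each oxygen is attached directly to a three-membered carbon ring. In the 3-chlorophenyl member, each oxygen is attached to a six-membered aromatic ring, and chlorine sits in the meta position, with one ring carbon between the carbon bearing oxygen and the carbon bearing chlorine.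

The bond changes are the same for both members. C8-B7 forms, C4-H7 forms, and B7-H7 breaks. C8-C4 is drawn as a triple bond on the left and a double bond on the right. The changed group is not on a reacting atom but on a neighbour of one: an oxygen stands between it and B7, and that oxygen keeps its bonds. Each product is a vinyl borane: B7 keeps both its oxygens and now bears C8, which carries one hydrogen, while C4 is a methylene end holding the former H7 and its original hydrogen.

Both members' barriers are counted from the separated molecules; one set of geometries, from B3LYP-D3(BJ)/def2-SVP, serves both kinds of energy, and the harmonic frequencies come from there too; every barrier below is computed at B3LYP-D3(BJ)/def2-SVP in the gas phase; which barrier is the lower is said only for gaps over 1.0 kcal/mol; a free energy here means 298.15 K and an ideal gas at 1 atm for every molecule; at the saddle point the two molecules move as one: of two molecules' translation and rotation only one molecule's is left, and the free energy counts that loss where the electronic energy does not. In electronic energy the calculation gives 29.6 kcal/mol for the cyclopropyl member and 21.1 kcal/mol for the 3-chlorophenyl member: the 3-chlorophenyl member has the lower barrier, by 8.5 kcal/mol. The barriers in free energy are 40.9 kcal/mol for the cyclopropyl member and 33.1 kcal/mol for the 3-chlorophenyl member; the gap is 7.8 kcal/mol, and the lower barrier is the 3-chlorophenyl member's. From electronic energy to free energy the cyclopropyl member's barrier moves by +11.3 kcal/mol and the 3-chlorophenyl member's by +12.0 kcal/mol; the gap, the 3-chlorophenyl member's barrier less the cyclopropyl member's, goes from -8.5 kcal/mol to -7.8 kcal/mol: a move of 0.7 kcal/mol. With 37 pairs of 43 reactions of this class counted, the sizes of the moves have these medians: 12.0 kcal/mol for a barrier, 0.6 kcal/mol for a gap; for eight of ten gaps the move is 1.3 kcal/mol or less; where the gap is called in electronic energy, in 30 pairs, the order holds in free energy in 30, turns in none and is too close to call in none; this pair is one of those counted. Turning to a further pair of the class, the gap in free energy is estimated as the gap in electronic energy, plus or minus 1.3 kcal/mol in eight cases of ten; the barriers themselves move at least twice as far: 12.0 kcal/mol in the median against 0.6 kcal/mol; these numbers are on the change of the kind of energy alone, not on how true the harmonic treatment is. Worked on this pair: a move of 0.7 kcal/mol, within the allowance of 1.3 kcal/mol; the 3-chlorophenyl member has the lower barrier in electronic energy and in free energy alike: the order holds.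

How often such an estimate holds was counted on some computed cases of the class; for further cases it may hold less often.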